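Groups on the reacting atoms, as drawn: `CC/[CH:8]=[O+:4]/[BH3-:5]>>CC[CH2:8][O:4][BH2:5]`. On the left, C8 carries an ethyl group and one hydrogen, and a double bond joins it to O4. O4 bears a formal positive charge and has B5 as its other neighbour. B5 bears a formal negative charge and three hydrogens, and one of these is the named H5. The step drawn here, read from left to right, is a hydride shift from boron to carbon in the Lewis adduct of a borane and a carbonyl compound. So the reactant is propanal with a borane attached at its carbonyl oxygen: a single molecule, both formal charges inside it, and no ring anywhere in the drawing. The carbon chain has three carbons, counting C8, and it continues through O4 to B5. Four atoms take part in the reaction: C8, O4, B5 and H5. The ethyl group and the hydrogen already on C8 keep their bonds, as do the two unnamed hydrogens on B5. None of those bonds appears among the ones that change. H5 is the atom that changes partner. The B5-H5 bond breaks and the H5-C8 bond forms. C8-O4 drops to a single bond. B5-O4 is drawn as a single bond on both sides of the arrow, so the drawing by itself shows no change there. What is new in the product, `CC[CH2:8][O:4][BH2:5]`, is the second hydrogen on C8, which now bears two hydrogens and the ethyl group; both formal charges are gone, and B5 bears two hydrogens and a propoxy group through O4. Barriers from the reactant at its lowest located minimum, in electronic energy, in the gas phase, on geometries optimised at B3LYP-D3(BJ)/def2-SVP. From M06-2X/def2-TZVP to ωB97M-V/def2-TZVP this step's barrier goes from 15.2 kcal/mol to 14.9 kcal/mol: by -0.3 kcal/mol. Over 151 steps of the class, computed alike, that change has a median of 0.0 kcal/mol; its middle eight tenths run from -0.3 kcal/mol to +0.3 kcal/mol: this step lies at the lower edge of that span. A small median move, 0.0 kcal/mol: what counts on a next step of this class computed alike is the allowance, 0.3 kcal/mol around the barrier at M06-2X/def2-TZVP with the median added: it held in eight of ten or more of these steps. On this step itself 15.2 kcal/mol with the median added gives 15.2 kcal/mol, 0.3 kcal/mol from the 14.9 kcal/mol at ωB97M-V/def2-TZVP: within that allowance; with nothing added the two barriers lie 0.3 kcal/mol apart; this step is itself among the 151 steps counted.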